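Bonds to make and break, read off `[Cl:7][C:3][Cl:1].Cc1ccc(C(C)(C)[C:4]#[CH:5])cc1>>Cc1ccc(C(C)(C)[C:4]2=[CH:5][C@:3]2([Cl:7])[Cl:1])cc1`: C3-C5 and C3-C4 are the new ones, and no bond is drawn as breaking. As drawn, from left to right, this step is an addition of a singlet carbene to an alkyne (a cyclopropene forms).

Partner one is dichlorocarbene, `[Cl:7][C:3][Cl:1]`: a single carbon, C3, carrying two chlorines, Cl7 and Cl1, and nothing else. It has no hydrogen and no formal charge. Partner two is `[CH:5]#[C:4]C(C)(C)c1ccc(C)cc1`, a terminal alkyne. Its triple bond joins C4 and C5. C5 is the end of the chain and bears the one alkyne hydrogen. C4 bears a quaternary carbon, which carries two methyl groups and a benzene ring; that ring has a methyl group of its own at the opposite position. Note for later: both new bonds go to C3, one to each end of the same triple bond. C5-C4 drops to a double bond. Cl7-C3 and C3-Cl1 are drawn single on both sides, and both chlorines stay on C3. New in the product, `Cc1ccc(C(C)(C)[C:4]2=[CH:5][C:3]2([Cl:7])[Cl:1])cc1`, is a three-membered ring of C3, C4 and C5, with its double bond between C4 and C5: C3 now bears two chlorines and two ring bonds, C5 keeps its hydrogen, and C4 keeps the quaternary carbon with its methyl groups and benzene ring.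

Gas phase, electronic energies, barriers from the complex of the two partners; the geometries come from B3LYP-D3(BJ)/def2-SVP. A complex of the two molecules lies 6.9 kcal/mol below them at B3LYP-D3(BJ)/def2-SVP, and the saddle point 3.4 kcal/mol below them: counted from the separated molecules the barrier would be negative, so the barriers here count from the complex. Keep basis-set superposition in mind: with a double-zeta basis, partners that sit close use each other's basis functions, so the complex and the saddle point both come out a few kcal/mol too low relative to the separated molecules. Between B3LYP-D3(BJ)/def2-SVP and B3LYP-D3(BJ)/def2-TZVP this step's barrier moves by +0.7 kcal/mol: from 3.5 kcal/mol to 4.2 kcal/mol. Of its class 111 steps are computed alike: for them that move has a median of +0.6 kcal/mol, and eight of ten lie between 0.0 kcal/mol and +1.1 kcal/mol: this step lies inside that span. The barrier at B3LYP-D3(BJ)/def2-SVP with the class's median added came within 0.6 kcal/mol of the barrier at B3LYP-D3(BJ)/def2-TZVP in eight of ten or more of these steps: allow for as much on a next step of the class. This step's own sum, 4.1 kcal/mol, misses its barrier at B3LYP-D3(BJ)/def2-TZVP by 0.1 kcal/mol: within the allowance; taken as it is, the barrier at B3LYP-D3(BJ)/def2-SVP misses that at B3LYP-D3(BJ)/def2-TZVP by 0.7 kcal/mol; this step is one of the 111 steps counted.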